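In `C[CH:1]=O` the reacting carbon C1 carries a methyl group, a doubly bonded oxygen and the hydrogen H1. In `C/N=C\[OH:8]` the oxygen O8 carries the hydrogen H8 and sits on a carbon that is doubly bonded to a nitrogen bearing a methyl group.

What has to change to reach `C/N=C\[O:8][C:1](C)=O` and `[H][H]`? C1-H1 breaks and O8-H8 breaks. O8-C1 forms, which puts the acetyl group on the oxygen, and H8-H1 forms, which sets the two hydrogens free as a molecule of their own. All four changes belong to the same step.

How are these atoms arranged at the saddle point? C1, H1, H8 and O8 form a ring of four atoms there, each of them a partner in one bond that goes and one that comes.

How high does such a ring lie above the two starting molecules? A convention is needed for every energy from here on: the level is B3LYP-D3(BJ)/def2-SVP in the gas phase and the energies are given in electronic energy, unless something else is named; a barrier is counted from the separated molecules. The saddle point and the minima on both sides were optimised at that level, and on them the calculation finds a barrier of 55.3 kcal/mol in electronic energy above the separated molecules at B3LYP-D3(BJ)/def2-SVP in the gas phase.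

Where do the products lie against the reactants? The same optimised structures lead to a reaction energy of -3.8 kcal/mol in electronic energy between the separate, relaxed molecules of the two sides at B3LYP-D3(BJ)/def2-SVP in the gas phase.

What does the next level, applied as a single point on these geometries, make of the step? Computed this way, the step has a barrier of 59.4 kcal/mol in electronic energy above the separated molecules at B3LYP/def2-SVP//B3LYP-D3(BJ)/def2-SVP in the gas phase. As for the difference, going from B3LYP-D3(BJ)/def2-SVP to B3LYP/def2-SVP//B3LYP-D3(BJ)/def2-SVP, in electronic energy in the gas phase, raises the barrier, counted from the separated molecules, by 4.1 kcal/mol. For the two sides of the reaction this level yields a reaction energy of -2.1 kcal/mol in electronic energy between the separate, relaxed molecules of the two sides at B3LYP/def2-SVP//B3LYP-D3(BJ)/def2-SVP in the gas phase.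

What comes out at the third level, again as single points on those geometries? Here the result is a barrier of 62.7 kcal/mol in electronic energy above the separated molecules at ωB97M-V/def2-TZVP//B3LYP-D3(BJ)/def2-SVP in the gas phase. The balance between the two sides is a reaction energy of -1.3 kcal/mol in electronic energy between the separate, relaxed molecules of the two sides at ωB97M-V/def2-TZVP//B3LYP-D3(BJ)/def2-SVP in the gas phase.

How does that barrier stand against the one at the geometry's own level? In the calculation, going from B3LYP-D3(BJ)/def2-SVP to ωB97M-V/def2-TZVP//B3LYP-D3(BJ)/def2-SVP, in electronic energy in the gas phase, raises the barrier, counted from the separated molecules, by 7.4 kcal/mol.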